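The reaction `CO[C:6](=[CH2:1])[O:9][CH2:2][C:5](c1ccncc1)=[CH2:4]>>CO[C:6]([CH2:1][CH2:4][C:5](c1ccncc1)=[CH2:2])=[O:9]` shows what the structures offer. C6 bears a methoxy group and O9, and a double bond joins it to the methylene end C1. O9 leads through C2 to C5, which carries a 4-pyridyl group and a double bond to the methylene end C4. The partner `[CH2:1]=[C:6](OC)[O:9][CH2:2][C:5](=[CH2:4])C(=O)C(F)(F)F` has a trifluoroacetyl group on C5 in place of the 4-pyridyl group, and nothing else differs. C1-C4 forms and O9-C2 breaks, while C6-O9 and C2-C5 rise to double bonds and C1-C6 and C5-C4 drop to single bonds. The reacting atoms form a ring of six atoms, a chair at the transition state of both members. The varied group stands on C5, which is an end of neither C1-C4 nor O9-C2 and is bonded to both C4 and C2.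

The forecaster reasoned that C1 would attack C4 as a nucleophile. The forecaster pictured the trifluoroacetyl member as a conjugate addition onto a very electron-poor alkene, and it expected the charge arriving on the allyl part to spread onto the ketone oxygen. The forecaster argued that this stabilization should outweigh the cost of disturbing the conjugation in the reactant. The forecaster judged that the ring nitrogen of the 4-pyridyl group would activate the alkene much more weakly. The forecaster concluded that the trifluoroacetyl member would have the lower barrier, and it put a figure on the gap.

What follows is electronic energy at ωB97M-V/def2-TZVP on geometries from B3LYP-D3(BJ)/def2-SVP in the gas phase, with each barrier counted from the reactant at its lowest located minimum, wherever nothing else is named. Now the order of the two barriers. The blind forecast that the trifluoroacetyl member would have the lower barrier holds: the barrier in electronic energy above the reactant at its lowest located minimum at ωB97M-V/def2-TZVP//B3LYP-D3(BJ)/def2-SVP in the gas phase for the trifluoroacetyl member, 18.2 kcal/mol, is lower than that for the 4-pyridyl member, 23.9 kcal/mol. On the size of the gap, the blind forecast of 3.0 kcal/mol for the gap by which the trifluoroacetyl member would lie below the other, both barriers taken in electronic energy above the reactant at its lowest located minimum at ωB97M-V/def2-TZVP//B3LYP-D3(BJ)/def2-SVP in the gas phase, came out 2.7 kcal/mol too small. Set side by side in the calculation, the barrier in electronic energy above the reactant at its lowest located minimum at ωB97M-V/def2-TZVP//B3LYP-D3(BJ)/def2-SVP in the gas phase of the trifluoroacetyl member lies 5.7 kcal/mol below that of the 4-pyridyl member. The barrier in electronic energy above the reactant at its lowest located minimum at B3LYP-D3(BJ)/def2-SVP in the gas phase for the 4-pyridyl member, 20.5 kcal/mol, is higher than that for the trifluoroacetyl member, 14.6 kcal/mol.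

The transition states can now be read bond by bond. The bond orders are of Wiberg's kind, in the IAO basis and the charges are IAO charges, at B3LYP-D3(BJ)/def2-SVP. The transition state is early in both members. C4 is the neighbour of C5 that takes the new bond. The two members are about the same in the share of its change in bond order that C1-C4 has made and the charge on C1, all at the transition state. At C4 itself, the charge on C4 at the transition state of the 4-pyridyl member, -0.22 e, is more negative than that at the transition state of the trifluoroacetyl member, -0.18 e. The question then moves to O9-C2, the bond from C2, the other neighbour of C5. For this bond, the share of its change in bond order that O9-C2 has made at the transition state of the trifluoroacetyl member, 25%, is smaller than that at the transition state of the 4-pyridyl member, 40%. At its oxygen end, the charge on O9 at the transition state of the trifluoroacetyl member, -0.39 e, is more positive than that at the transition state of the 4-pyridyl member, -0.42 e. Its carbon end shows C2 with a charge of -0.09 e at the transition state of the 4-pyridyl member and C2 with a charge of -0.07 e at the transition state of the trifluoroacetyl member.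

Each step ends at a methyl ester with the double bond now between C2 and C5, `C=C(CCC(=O)OC)c1ccncc1` and `C=C(CCC(=O)OC)C(=O)C(F)(F)F`. For these two products, the reaction energy in electronic energy between the reactant and the product, each at its lowest located minimum at ωB97M-V/def2-TZVP//B3LYP-D3(BJ)/def2-SVP in the gas phase for the trifluoroacetyl member, -38.5 kcal/mol, is lower than that for the 4-pyridyl member, -37.2 kcal/mol.

Does the barrier go along with the share of change made by O9-C2 in this pair?

In this pair the lower barrier in electronic energy above the reactant at its lowest located minimum at ωB97M-V/def2-TZVP//B3LYP-D3(BJ)/def2-SVP in the gas phase goes with the smaller share of its change in bond order that O9-C2 has made at the transition state.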